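In `CS(=O)(=O)[N:2]=[N+:7]=[N-:5].C[C:6]#[C:9]c1cccc(C#N)c1>>CS(=O)(=O)[n:2]1[n:7][n:5][c:6](C)[c:9]1-c1cccc(C#N)c1` the bonds that have to be made are N2-C9 and N5-C6, and the links N7-N5 and C9-C6 stay between the same atoms. As drawn, from left to right, this step is a 1,3-dipolar cycloaddition of an azide to an alkyne. The azide is methanesulfonyl azide. Its chain of three nitrogens runs N2, N7, N5: N2 is bonded to the sulfur of the methanesulfonyl group, N7 stands in the middle with the formal positive charge, and N5 stands at the free end with the formal negative charge. Both links of the chain are drawn as double bonds, N7-N5 among them. The other molecule is an internal alkyne, and C9-C6 is its triple bond. C6 bears a methyl group. C9 bears a benzene ring, and on that ring a cyano group stands meta to the alkyne. The carbon-nitrogen triple bond of the cyano group lies outside the bonds that change, and it appears as drawn in the product. The pairing of the ends is fixed by the drawing: N2, the nitrogen with the sulfonyl group, is joined to C9, the carbon with the benzene ring, and N5, the free end of the azide, is joined to C6, the carbon with the methyl group. Every atom of both molecules ends up in the one product. What is new in that product is a ring of five atoms, three of nitrogen and two of carbon. It is drawn neutral, with the formal charges of the azide gone. Counted from the separated molecules: electronic energies, gas phase, geometries from B3LYP-D3(BJ)/def2-SVP throughout. 25.0 kcal/mol at M06-2X/def2-TZVP, 21.2 kcal/mol at ωB97M-V/def2-TZVP: this step's barrier moves by -3.8 kcal/mol between the two. The 125 steps of its class computed alike show -2.7 kcal/mol in the median for that change, eight of ten between -3.2 kcal/mol and -2.3 kcal/mol: this step lies under the lower end of that span. What to allow for on a next step of this class computed alike: 0.5 kcal/mol around the barrier at M06-2X/def2-TZVP with the class's median added, as in eight of ten or more of these steps. Held against this step: the sum, 22.3 kcal/mol, lies 1.1 kcal/mol from the barrier at ωB97M-V/def2-TZVP, 21.2 kcal/mol: outside the allowance.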